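The question: for the step `FC(F)[c:3]1[n:6][n:7][n:9](-c2ccccc2)[n:1]1>>FC(F)[C:3]#[N+:1][N-:9]c1ccccc1.[N:6]#[N:7]`, which bonds change, where does the transition state lie, how high is the barrier, and in what order do the bonds go?

The reactant `FC(F)[c:3]1[n:6][n:7][n:9](-c2ccccc2)[n:1]1` is a five-membered ring of one carbon atom and four nitrogen atoms. The labels run round the ring as C3, N6, N7, N9, N1 and back to C3. The difluoromethyl group sits on C3 and the phenyl group sits on N9. Next to C3 stand N6 and N1; next to N9 stand N7 and N1. N1 is the one ring atom bonded to both substituted atoms, and N7-N6 is the one ring bond that touches neither of them.

The step drawn here, read from left to right, is a loss of dinitrogen from a 2,5-disubstituted tetrazole to a nitrile imine.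

As drawn, two bonds break: C3-N6 and N9-N7. N6 and N7 leave the ring as the pair `N#N`, joined by a triple bond. The remaining chain, `FC(F)[C:3]#[N+:1][N-:9]c1ccccc1`, holds C3, N1 and N9 in a row. C3 and N1 are drawn with a triple bond there, N1 bears a positive formal charge and N9 a negative one. The structures leave open where the transition state lies, how high the barrier is, and in what order the two breaks come.

In what follows, by bond order is meant the Wiberg bond order in the IAO basis, by charge the IAO charge. Throughout, barriers are counted from the minimum at the reactant end of the path; unless something else is named they are given in electronic energy, in the gas phase, at B3LYP-D3(BJ)/def2-SVP.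

Where does the transition state lie? The transition state lies at 66% of the stretch of the path in which the bonds change. The bonds to look at there are C3-N6 and N9-N7, and at 66% of the stretch of the path in which the bonds change the electronic energy at B3LYP-D3(BJ)/def2-SVP in the gas phase is 40.3 kcal/mol above the minimum at the reactant end of the path, with C3-N6 at 1.77 Å (bond order 0.53), N9-N7 at 2.30 Å (0.25).

How high is the barrier? The calculation arrives at a barrier in electronic energy above the minimum at the reactant end of the path at B3LYP-D3(BJ)/def2-SVP in the gas phase that comes to 40.3 kcal/mol. Right beside it stands a barrier in electronic energy above the minimum at the reactant end of the path at ωB97M-V/def2-TZVP//B3LYP-D3(BJ)/def2-SVP in the gas phase that comes to 48.9 kcal/mol.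

How far have the bond changes come at the transition state? Judged by how far the bond changes have come at the transition state, 71% on average (under 40% early, over 60% late), the transition state is late; the per cent of the stretch says where it lies on the way, which is another measure.

Do C3-N6 and N9-N7 break together or one after the other? Along the path C3-N6 lags behind N9-N7. In numbers, N9-N7 is half changed at 27% of the stretch of the path in which the bonds change, and C3-N6 is half changed at 61% of that stretch. The path runs in two stages through a single transition state, with no minimum between them.

Then C3-N6 and N9-N7 once more: at 100% of the stretch of the path in which the bonds change the electronic energy at B3LYP-D3(BJ)/def2-SVP in the gas phase is 28.5 kcal/mol above the minimum at the reactant end of the path, with C3-N6 at 2.40 Å (bond order 0.07), N9-N7 at 2.55 Å (0.06).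

The point at 100% of that stretch is not the path's end: its energy stands 10.6 kcal/mol above the minimum at the product end of the path. The step carries a 17.9 kcal/mol reaction energy in electronic energy between the minima at the two ends of the path at B3LYP-D3(BJ)/def2-SVP in the gas phase.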